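`CC[C:9]#[N+:8][O-:6].C[C:3]1=[CH:5]C1>>CC[C:9]1=[N:8][O:6][C@@:3]2(C)C[C@@H:5]12`

`C[Si](C)(C)[C:9]#[N+:8][O-:6].C[C:3]1=[CH:5]C1>>C[Si](C)(C)[C:9]1=[N:8][O:6][C@@:3]2(C)C[C@@H:5]12`

One class holds both reactions shown: taken from left to right as drawn, either one is a 1,3-dipolar cycloaddition of a nitrile oxide to an alkene.

One group is swapped between the two drawings: an ethyl group on C9 in the ethyl member, a trimethylsilyl group on C9 in the trimethylsilyl member. The rest of this note covers both. Left-hand side: two separate molecules. One is the nitrile oxide, an open chain of C9, N8 and O6 with a triple bond C9-N8, a formal plus on N8 and a formal minus on O6. The other is a three-membered carbon ring with a double bond C5-C3 and a methyl group on C3. Right-hand side: one molecule with no formal charges. C9, N8, O6, C3 and C5 make a five-membered ring, and it shares C5-C3 with the three-membered ring. Two new bonds: C9-C5 and O6-C3. No bond is gone outright. C9-N8 is drawn triple on the left and double on the right, and C5-C3 drops to a single bond. Where the changed group sits: bonded straight to C9 on each side, and C9 is itself an atom whose bonds change, as an end of both C9-C5 and C9-N8.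

What is compared throughout is the electronic reaction energy in the gas phase; right-hand side less left-hand side, taken between the separate, relaxed molecules of the two sides: that is either member's reaction energy; the four numbers rest on the structures optimised at B3LYP-D3(BJ)/def2-SVP; which member has the lower, that is the more negative, reaction energy is said only for differences above 1.0 kcal/mol. At B3LYP-D3(BJ)/def2-SVP the reaction energy of the ethyl member is -67.6 kcal/mol and that of the trimethylsilyl member -53.6 kcal/mol, so that the ethyl member lies 14.0 kcal/mol lower. For the reaction energy at B3LYP-D3(BJ)/def2-TZVP the calculation returns -63.4 kcal/mol for the ethyl member and -49.2 kcal/mol for the trimethylsilyl member; the ethyl member's reaction energy is the lower of the two, by 14.2 kcal/mol. Run the trimethylsilyl member's reaction forwards and the ethyl member's backwards, on paper: the energy of that exchange is the trimethylsilyl member's reaction energy less the ethyl member's. The shifts from B3LYP-D3(BJ)/def2-SVP to B3LYP-D3(BJ)/def2-TZVP are +4.2 kcal/mol (the ethyl member) and +4.4 kcal/mol (the trimethylsilyl member); the difference between the two changes by 0.2 kcal/mol, from +14.0 kcal/mol to +14.2 kcal/mol. From 961 reactions of this class 865 pairs were formed and counted: a pair's difference changes by a median of 0.5 kcal/mol, against 4.4 kcal/mol for a reaction energy alone, both as sizes; in eight pairs out of ten the change is 0.9 kcal/mol or less; for the 624 pairs that can be ranked at B3LYP-D3(BJ)/def2-SVP, the ranking at B3LYP-D3(BJ)/def2-TZVP is the same in 541, reversed in none and too close to call in 83; this pair is part of that count. On a further pair from this class, the difference at B3LYP-D3(BJ)/def2-SVP serves as the estimate at B3LYP-D3(BJ)/def2-TZVP, to within 0.9 kcal/mol eight times out of ten; the ranking is kept in 541 of 624 ranked pairs; for a single reaction energy the median shift is 4.4 kcal/mol, two times the difference's 0.5 kcal/mol or more; agreement between the two settings is counted; the accuracy of either level is a separate matter. This pair's own difference changes by 0.2 kcal/mol between the two settings, within the rule's 0.9 kcal/mol; and the ethyl member keeps the lower reaction energy from B3LYP-D3(BJ)/def2-SVP to B3LYP-D3(BJ)/def2-TZVP.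

How often such an estimate holds was counted on some computed cases of the class; for further cases it may hold less often.

On the same geometries the more reliable ωB97M-V/def2-TZVP gives reaction energies of -74.2 kcal/mol for the ethyl member and -59.4 kcal/mol for the trimethylsilyl member.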